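`C/[N:2]=[CH:1]/[O:4][C:9](=O)C1CCCC1>>C[N:2]([CH:1]=[O:4])[C:9](=O)C1CCCC1`

`C/[N:2]=[CH:1]/[O:4][C:9](=O)c1ccccc1>>C[N:2]([CH:1]=[O:4])[C:9](=O)c1ccccc1`

The pair shown is made of two reactions of a single class: from left to right as drawn, a Mumm rearrangement each time.

The cyclopentyl member and the phenyl member share one reacting core, with the same labels on its atoms. On the left-hand side, N2 bears a methyl group and a double bond to C1; C1 bears one hydrogen and a single bond to O4; O4 is joined to C9, a carbonyl carbon. On the right-hand side, N2 bears the methyl group, C1 and C9, while C1 is the carbon of a formyl group, with its hydrogen and O4. The right-hand side has the N2-C9 bond, which the left-hand side lacks, and has lost the O4-C9 bond. C1-O4 rises to a double bond, and C1-N2 drops to a single bond. The one group that differs is the substituent on C9: a saturated five-membered carbon ring in the cyclopentyl member, a six-membered phenyl ring in the phenyl member, each joined through one ring carbon. On both sides that group sits directly on C9, an atom whose bonds change. Its attached ring carbon stands two bonds from O4 on the left-hand side and two bonds from N2 on the right-hand side.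

Two reaction energies within 1.0 kcal/mol of each other are too close to call; otherwise the more negative one is named as the lower; for both members the reaction energy is taken between the reactant and the product, each at its lowest located minimum, right-hand side less left-hand side; the structures of reactants and products were optimised once, in the gas phase, and both media use them; the four reaction energies are electronic energies, computed at B3LYP-D3(BJ)/def2-SVP.

Taken in the gas phase, the reaction energy is -21.5 kcal/mol in the cyclopentyl member's case and -19.6 kcal/mol in the phenyl member's; the cyclopentyl member's reaction energy is the lower of the two, by 1.9 kcal/mol.

For the reaction energy in a conductor-like polarizable continuum model of toluene the calculation returns -22.0 kcal/mol for the cyclopentyl member and -20.1 kcal/mol for the phenyl member; the difference comes to 1.9 kcal/mol, and the lower value belongs to the cyclopentyl member.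

Run the phenyl member's reaction forwards and the cyclopentyl member's backwards, on paper: the energy of that exchange is the phenyl member's reaction energy less the cyclopentyl member's.

Between the gas phase and the conductor-like model of toluene the shifts in reaction energy are -0.5 kcal/mol for the cyclopentyl member, -0.5 kcal/mol for the phenyl member; the difference is +1.9 kcal/mol both times: unchanged to the tenth.

The count for this class covers 136 pairs built from 109 reactions: a pair's difference changes by a median of 0.3 kcal/mol, against 0.5 kcal/mol for a reaction energy alone, both as sizes; in eight pairs out of ten the change is 0.6 kcal/mol or less; of 96 pairs with a lower member in the gas phase, that member is still the lower in the conductor-like model of toluene in 93, the other one in none, and the call is too close in 3; this pair was itself counted.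

Given a further pair from this class, the difference in the conductor-like model of toluene can be put equal to the one in the gas phase, a rule that is off by 0.6 kcal/mol or less eight times out of ten; the ranking is kept in 93 of 96 ranked pairs; for a single reaction energy the median shift is 0.5 kcal/mol, above the difference's 0.3 kcal/mol yet under two times that; what is measured is the change of medium, not the error of the continuum model.

The rule holds exactly here: the difference is the same to the tenth at both settings; the ranking is the same both times: the cyclopentyl member lies lower in the gas phase and in the conductor-like model of toluene.

How often such an estimate holds was counted on some computed cases of the class; for further cases it may hold less often.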